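`C=C/[CH:1]=[N+:7](/C)[O-:4].NC(=O)[CH:2]=[CH2:8]>>C=C[C@H:1]1[N:7](C)[O:4][CH2:8][C@H:2]1C(N)=O`

`CC/[CH:1]=[N+:7](/C)[O-:4].NC(=O)[CH:2]=[CH2:8]>>CC[C@H:1]1[N:7](C)[O:4][CH2:8][C@H:2]1C(N)=O`

Taken from left to right as drawn, the one reaction is a 1,3-dipolar cycloaddition of a nitrone to an alkene and so is the other.

One group is swapped between the two structures: the vinyl member carries a vinyl group on C1, and the ethyl member carries an ethyl group on that same carbon. For the rest, I can describe both reactions at once. Each left-hand side holds two separate molecules. One is the nitrone, with C1 double-bonded to N7, a positive charge on N7 and a negative charge on O4. The other is an alkene, with C2 double-bonded to the methylene end C8 and a carbamoyl group on C2. Each right-hand side is one molecule, with a ring of five atoms running C1, N7, O4, C8, C2 and back to C1. Two bonds form, C1-C2 and O4-C8, and they close the ring. C1-N7 drops to a single bond, and so does C2-C8. The charges on N7 and O4 are gone. The changed group sits directly on C1 on both sides: on the left on a carbon of the nitrone's double bond, on the right on the ring carbon that holds the new C1-C2 bond.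

The same structures, optimised at B3LYP-D3(BJ)/def2-SVP, are used for both kinds of energy, and the harmonic frequencies come from that level; lower means further towards the negative; at 1.0 kcal/mol or less apart, two reaction energies are too close to call; both reaction energies are defined alike: the difference between the separate, relaxed molecules of the two sides, with the left-hand side subtracted; only the kind of energy changes; level and medium stay B3LYP-D3(BJ)/def2-SVP and the gas phase; each free energy is that of ideal gases at 1 atm and 298.15 K; where two molecules become one, the free motion of two is traded for vibration in one, and the entropy so lost puts the reaction energy in free energy above the electronic one.

In electronic energy the reaction energy of the vinyl member is -24.9 kcal/mol and that of the ethyl member -30.8 kcal/mol; the ethyl member's reaction energy is the lower of the two, by 5.9 kcal/mol.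

In free energy the vinyl member shows a reaction energy of -6.8 kcal/mol, the ethyl member one of -12.2 kcal/mol; the ethyl member's reaction energy is the lower of the two, by 5.4 kcal/mol.

The difference, the ethyl member's reaction energy less the vinyl member's, is itself a reaction energy: that of a formal exchange, the ethyl member's reaction run forwards and the vinyl member's run backwards.

From electronic energy to free energy, +18.1 kcal/mol is the shift of the vinyl member's reaction energy and +18.6 kcal/mol that of the ethyl member's: the difference goes from -5.9 kcal/mol to -5.4 kcal/mol, a change of 0.5 kcal/mol.

In this class, where 286 pairs of 353 reactions are counted, this change of the kind of energy shifts a reaction energy by 17.5 kcal/mol and the difference within a pair by 0.5 kcal/mol, median sizes; in eight pairs out of ten the difference changes by at most 1.0 kcal/mol; 195 pairs can be ranked in electronic energy, and in free energy the ranking is unchanged in 174, reversed in none and lost, as too close, in 21; that count includes this pair.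

If a further pair from the class is to be judged, carry the difference in electronic energy over unchanged; eight times out of ten the difference in free energy lies within 1.0 kcal/mol of that; the lower member stays the lower in 174 of 195 pairs that can be ranked; one reaction energy alone shifts by 17.5 kcal/mol in the median, at least double the 0.5 kcal/mol of a difference; the counts compare one setting with the other and give no verdict on the harmonic treatment.

This pair: a change of 0.5 kcal/mol in the difference, within the 1.0 kcal/mol that covers eight pairs in ten; the ranking is the same both times: the ethyl member lies lower in electronic energy and in free energy.

How often such an estimate holds was counted on some computed cases of the class; for further cases it may hold less often.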